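In `CC[C:4](C(=O)OC)=[N+:3]=[N-:2].Br[C:1]#[CH:7]>>CC[C@:4]1(C(=O)OC)[N:3]=[N:2][C:1](Br)=[CH:7]1`, the carbon C4 of the diazo ester carries an ethyl group and a methyl ester group, and its neighbour N3 is the central atom of the diazo unit, with N2 at the end of the chain. The other molecule is bromoacetylene: a carbon-carbon triple bond, C7-C1, with a bromine atom on C1 and a hydrogen atom on C7. Two bonds form in this step: C4-C7 joins the carbon end of the diazo unit to the alkyne carbon that carries hydrogen, and N2-C1 joins the nitrogen end to the alkyne carbon that carries bromine. C4-N3 drops to a single bond, and C7-C1 drops from a triple to a double bond. The product holds a new ring of five atoms, in which C4 now bears four single bonds, C1 the bromine atom and C7 the hydrogen atom. A card (a summary in numbers, counted over reactions of one class) of this reaction's class rests on 31 reactions that we have computed ourselves; each is, as drawn, a 1,3-dipolar cycloaddition of a diazo compound to an alkyne; these reactions all pair a diazo compound with a terminal alkyne; of each the card counts the path that bonds the substituted carbon of the alkyne to the nitrogen end of the dipole. Measured from the separated molecules, every barrier here is an electronic energy at ωB97M-V/def2-TZVP//B3LYP-D3(BJ)/def2-SVP in the gas phase. The card's barriers: median 15.5 kcal/mol; eight in ten from 10.4 kcal/mol to 18.7 kcal/mol. The card's test on itself: each member is left out in turn and given the median of the others; the mean absolute error is 2.5 kcal/mol, and 55% of the estimates lie within two kcal/mol. For this reaction the estimate, the median of the other members, is 15.4 kcal/mol. The barrier that the calculation finds for this reaction is 16.3 kcal/mol. Of the card's barriers eight in ten fill a range, and this one lies inside it. At 0.9 kcal/mol too low, the estimate's miss is smaller than the card's mean error of 2.5 kcal/mol. At the saddle point, the card has C4-C7 between 2.17 Å and 2.25 Å in eight of ten reactions and estimates 2.22 Å; calculated: 2.23 Å; the card has N2-C1 between 2.26 Å and 2.41 Å in eight of ten reactions and estimates 2.36 Å; calculated: 2.31 Å.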